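How high is the barrier of this step, and how far does the number differ from one level of theory to the next?

Let us begin with the drawing: `Brc1ccc([C:9]#[N+:3][N-:1][C:6]2=[C:2]([CH3:7])CCC2)cc1>>Brc1ccc(/[CH:9]=[N:3]/[N:1]=[C:6]2/CCC[C:2]2=[CH2:7])cc1`. On the left, C9 carries a benzene ring with bromine at its para position and is joined by a triple bond to N3, which bears a positive formal charge. Next to N3 stands N1 with a negative formal charge, and N1 is bonded to C6. C6 and C2 are the two carbons of a double bond in a five-membered ring, and C2 carries the methyl carbon C7, which holds H7. On the right, the former H7 is bonded to C9. So H7-C7 breaks and H7-C9 forms. C7-C2 rises to a double bond, C6-N1 rises to a double bond and C2-C6 drops to a single bond. N3-C9 is drawn triple on the left and double on the right. The step drawn here, read from left to right, is a [1,6] shift of hydrogen from a methyl group, cis to the dipole on the far carbon of the vinyl group, to the nitrile carbon of an N-vinyl nitrile imine, giving an azine. This shift is one of two rival steps of this nitrile imine, and this calculation does not show it to beat the other, ring closure to a 4H-pyrazole.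

The saddle point and the minima on both sides were optimised at B3LYP-D3(BJ)/def2-SVP, and each further level in this answer is a single point on those geometries. That leaves three questions. How high does the saddle point stand at the geometry's own level? What does each further level give for the barrier and the reaction energy? And how far does each barrier stand from the one at the geometry's own level?

Throughout, energies are given in electronic energy at B3LYP-D3(BJ)/def2-SVP in the gas phase and a barrier is counted from the reactant at its lowest located minimum, unless something else is named. For the passage of H7 from C7 to C9, the calculation gives a barrier of 25.2 kcal/mol at B3LYP-D3(BJ)/def2-SVP in the gas phase, in electronic energy, above the reactant at its lowest located minimum. A first single point on those geometries comes out at a barrier of 26.7 kcal/mol at B3LYP/6-31G(d)//B3LYP-D3(BJ)/def2-SVP in the gas phase, in electronic energy, above the reactant at its lowest located minimum. The second yields a barrier of 29.3 kcal/mol at M06-2X/def2-TZVP//B3LYP-D3(BJ)/def2-SVP in the gas phase, in electronic energy, above the reactant at its lowest located minimum. The third brings a barrier of 25.6 kcal/mol at ωB97M-V/def2-TZVP//B3LYP-D3(BJ)/def2-SVP in the gas phase, in electronic energy, above the reactant at its lowest located minimum. The fourth stands at a barrier of 26.0 kcal/mol at ωB97X-D/def2-TZVP//B3LYP-D3(BJ)/def2-SVP in the gas phase, in electronic energy, above the reactant at its lowest located minimum.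

Now the reaction energies, taken in the same order. The geometry's own level has a reaction energy of -21.5 kcal/mol at B3LYP-D3(BJ)/def2-SVP in the gas phase, in electronic energy, between the reactant and the product, each at its lowest located minimum. The first single point brings a reaction energy of -22.2 kcal/mol at B3LYP/6-31G(d)//B3LYP-D3(BJ)/def2-SVP in the gas phase, in electronic energy, between the reactant and the product, each at its lowest located minimum. The second comes out at a reaction energy of -23.9 kcal/mol at M06-2X/def2-TZVP//B3LYP-D3(BJ)/def2-SVP in the gas phase, in electronic energy, between the reactant and the product, each at its lowest located minimum. The third yields a reaction energy of -29.0 kcal/mol at ωB97M-V/def2-TZVP//B3LYP-D3(BJ)/def2-SVP in the gas phase, in electronic energy, between the reactant and the product, each at its lowest located minimum. The fourth stands at a reaction energy of -25.8 kcal/mol at ωB97X-D/def2-TZVP//B3LYP-D3(BJ)/def2-SVP in the gas phase, in electronic energy, between the reactant and the product, each at its lowest located minimum.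

That leaves the barriers set against the geometry's own level, one single point at a time. Start again from the first: with B3LYP-D3(BJ)/def2-SVP as the reference, B3LYP/6-31G(d)//B3LYP-D3(BJ)/def2-SVP gives a barrier, counted from the reactant at its lowest located minimum, that is 1.5 kcal/mol higher, in electronic energy in the gas phase. On to the second: with B3LYP-D3(BJ)/def2-SVP as the reference, M06-2X/def2-TZVP//B3LYP-D3(BJ)/def2-SVP gives a barrier, counted from the reactant at its lowest located minimum, that is 4.1 kcal/mol higher, in electronic energy in the gas phase. For the third, with B3LYP-D3(BJ)/def2-SVP as the reference, ωB97M-V/def2-TZVP//B3LYP-D3(BJ)/def2-SVP moves the barrier, counted from the reactant at its lowest located minimum, by no more than 0.4 kcal/mol, in electronic energy in the gas phase: the two values count as about the same. And for the fourth, with B3LYP-D3(BJ)/def2-SVP as the reference, ωB97X-D/def2-TZVP//B3LYP-D3(BJ)/def2-SVP moves the barrier, counted from the reactant at its lowest located minimum, by no more than 0.8 kcal/mol, in electronic energy in the gas phase: the two values count as about the same.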